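The step as drawn: `C[c:4]1o[c:8](N)[c:9](C)[c:5]1C>>C[C@@:4]12O[C@:8]1(N)[C:9](C)=[C:5]2C`. The class of this step gathers steps that start from one molecule, drawn from a public data set and recomputed at one level, in each of which, as here, a carbon-carbon bond forms, an aromatic carbon-carbon bond becomes a double bond, two aromatic carbon-carbon bonds become single bonds and two aromatic carbon-oxygen bonds become single bonds. The class takes in which changing bonds share an atom and leaves out all else in a structure; in size the members go up to 10 non-hydrogen atoms.

One bond has to be made, C8-C4, and none has to be broken outright. C8-C9 drops to a single bond, C4-C5 drops to a single bond, and C9-C5 rises to a double bond. The starting molecule is a furan with a substituent on every ring carbon. Its five ring atoms run in the order C4, the oxygen, C8, C9, C5, and back to C4. C4 and C8 are the two carbons bonded to the ring oxygen, so the new bond joins the two neighbours of that oxygen across the ring. C4 bears a methyl group and C8 bears an amino group. C9 and C5 each bear a methyl group. The product is a bicycle with two new rings that share the C8-C4 bond: a three-membered ring of C4, C8 and the oxygen, and a four-membered all-carbon ring of C4, C8, C9 and C5, which holds the double bond. C4 and C8 are now saturated carbons with four single bonds each, and both are drawn with a defined configuration.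

One level throughout, B3LYP-D3(BJ)/def2-SVP, gas phase, geometries and harmonic frequencies included; in this class one molecule passes through the saddle point; each barrier is taken from the minimum at the reactant end of the path. At absolute zero the vibrations still hold energy, the zero-point energy; its change up to the saddle point corrects the electronic barrier. -2.7 kcal/mol: that is the correction of this step, whose barrier is 87.9 kcal/mol in electronic energy and 85.2 kcal/mol with zero-point energy. Over 57 counted steps of the class: a median correction of -2.8 kcal/mol, -3.2 kcal/mol to -2.1 kcal/mol for four in five; this step's correction lies inside that range. To estimate a further step of this class, take 2.8 kcal/mol off its electronic barrier and expect to be within 0.7 kcal/mol, as for at least four in five counted steps. What the median correction gives here, 85.1 kcal/mol, misses the computed 85.2 kcal/mol by 0.1 kcal/mol: inside the margin.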